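Student: Which bonds change along this chain, between which atoms, and how large is the barrier of the step?

Tutor: Let us start with the groups on the reacting atoms, which the drawing gives us: `CO/C=C/[CH:4]=[CH:1]\[CH:3]=[CH:8]/[CH2:9]C(F)(F)F>>CO/C=C/[CH2:4]/[CH:1]=[CH:3]\[CH:8]=[CH:9]\C(F)(F)F`. On the left, C9 is a methylene carbon that carries a trifluoromethyl group and is joined to C8 of the chain. At the other end of the reacting stretch stands C4, a carbon with one hydrogen, and its neighbour outside that stretch is a vinyl unit with a methoxy group on its terminal carbon. The step drawn here, read from left to right, is a [1,5]-sigmatropic hydrogen shift.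

Now walk along the reactant. Its chain holds three double bonds, with single bonds between them: the one that carries the methoxy group, then C4 to C1, then C3 to C8. Five carbons take part in the change, in the sequence C4, C1, C3, C8, C9. C1, C3 and C8 each carry one hydrogen and no other group. The double bonds from C4 to C1 and from C3 to C8 are both drawn cis, and the one that carries the methoxy group is drawn trans.

Of the two hydrogens on C9, one is named H9. H9-C9 breaks, and H9-C4 forms. C1-C4 drops to a single bond, and C8-C3 drops to a single bond. C3-C1 rises to a double bond, and C9-C8 rises to a double bond.

The product `CO/C=C/[CH2:4]/[CH:1]=[CH:3]\[CH:8]=[CH:9]\C(F)(F)F` has a methylene carbon at C4, set between the vinyl unit and C1, and two new double bonds, from C1 to C3, drawn cis, and from C8 to C9, drawn trans. C9 now bears one hydrogen beside its trifluoromethyl group.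

In this class one molecule passes through the saddle point; level, geometries and harmonic frequencies: B3LYP-D3(BJ)/def2-SVP, gas phase; both barriers count from the reactant at its lowest located minimum. Zero-point energy is what a molecule's vibrations keep at absolute zero; a barrier takes in its change from starting point to saddle point. 42.0 kcal/mol in electronic energy, 38.3 kcal/mol with zero-point energy: a correction of -3.7 kcal/mol. Over 610 counted reactions of the class: a median of -3.0 kcal/mol, -3.5 kcal/mol to -2.4 kcal/mol for four in five. Among these reactions a correction of -3.0 kcal/mol brought the electronic barrier to the one with zero-point energy, within a margin of 0.6 kcal/mol, in at least four cases in five. 42.0 kcal/mol less 3.0 kcal/mol leaves 39.0 kcal/mol; computed: 38.3 kcal/mol; the gap, 0.7 kcal/mol, lies outside the margin.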